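We start with what the forecaster could see, and what it could not. It had the drawing and the bonds that change, the level and the medium, and it had no number of the calculation. On the board we write the same drawing: `CC(C)/[CH:6]=[CH:5]\[CH:7](C)C>>CC(C)[CH:6]1[CH2:5][C:7]1(C)C`. C5 and C6 are the alkene carbons, with the isopropyl group on C6 and C7 attached to C5. C7 carries two methyl groups and H7. So C7-H7 breaks, C5-H7 forms, C7-C6 forms, and C6-C5 drops to a single bond, which closes a three-membered ring.

The forecaster reasoned that H7 would have to pass through a bridging arrangement over the three carbons. It reasoned that the ring in the making would already be costly. The forecaster judged that nothing would stabilize the transition state electronically. It thought the alkyl groups on C7 and C6 would have minor effects. The forecaster reasoned that the barrier should fall in the range it thought typical of hydrogen-shift ring closures. The forecaster pictured H7 midway between C7 and C5, and it pictured the C7-C6 bond as still long. The forecaster concluded that the moving hydrogen and the open ring should balance in a central transition state.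

Now we turn to the calculation. The reacting atoms form a ring of four atoms at the transition state, which has a single imaginary frequency of 582i cm-1. What follows is electronic energy at ωB97M-V/def2-TZVP on geometries from B3LYP-D3(BJ)/def2-SVP in the gas phase wherever nothing else is named, with each barrier counted from the minimum at the reactant end of the path. The height of the step comes out as a barrier in electronic energy above the minimum at the reactant end of the path at ωB97M-V/def2-TZVP//B3LYP-D3(BJ)/def2-SVP in the gas phase that comes to 81.6 kcal/mol. The blind forecast of 75.0 kcal/mol for the barrier in electronic energy above the minimum at the reactant end of the path at ωB97M-V/def2-TZVP//B3LYP-D3(BJ)/def2-SVP in the gas phase lies 6.6 kcal/mol under the calculated value. Across the whole step we have a -1.6 kcal/mol reaction energy in electronic energy between the minima at the two ends of the path at ωB97M-V/def2-TZVP//B3LYP-D3(BJ)/def2-SVP in the gas phase.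

Let us take the geometry bond by bond, beginning with the hydrogen's new partner. Here we find C5-H7 measuring 1.96 Å at the transition state, and then C5-H7 measuring 1.09 Å at the product end of the path. The blind forecast of 1.35 Å for C5-H7 at the transition state is 0.61 Å shorter than the calculated value. The ring bond comes with C7-C6 measuring 1.94 Å, and then C7-C6 measuring 1.51 Å at the product end of the path. The blind forecast of 2.05 Å for C7-C6 at the transition state is 0.11 Å longer than the calculated value and counts as a hit. The bond that H7 is leaving has C7-H7 measuring 1.11 Å at the reactant end of the path and C7-H7 measuring 1.10 Å at the transition state.

Next we go from lengths to electrons. By bond order is meant the Wiberg bond order in the IAO basis, by charge the IAO charge, at B3LYP-D3(BJ)/def2-SVP. The calculation assigns a bond order of 0.03 for C5-H7 at the transition state, a bond order of 0.49 for C7-C6 and a bond order of 0.88 for C7-H7. The alkene link stands with a bond order of 1.41 for C6-C5. On C5 we write down a charge of -0.15 e on C5 at the reactant end of the path and a charge of -0.43 e on C5 at the transition state. For C6 the pair is a charge of -0.15 e on C6 at the reactant end of the path and a charge of 0.01 e on C6 at the transition state.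

What moves as the molecule crosses the saddle point? C7-C6 makes up 71% of the stretching of the three forming and breaking bonds in the imaginary mode, and C5-H7 makes up 29% of the stretching of the three forming and breaking bonds in the imaginary mode. C7-H7 makes up 0% of the stretching of the three forming and breaking bonds in the imaginary mode. As for the course of the path, the path runs in two stages through a single transition state, with no minimum between them.

How far has each bond come? C7-C6 has covered 51% of the way to its product bond order at the transition state, while C5-H7 has covered 3% of the way to its product bond order. C7-H7 has covered 5% of the way to its product bond order, and on average the three forming and breaking bonds stand at 20% of their change in bond order. The blind forecast that the transition state would be central does not hold: the saddle point is early.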